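How high is the barrier of this step? That is a fair thing to ask, and we will reach the figure by way of the drawing, which comes first.

`[CuH:1]<-1<-2(<-[P](CC[P]1(C)C)(C)C)<-[CH:4](=[CH2:2]2)CC[C@]1(CCC=C)[C@H](c2c(cccc2)NC1=O)OC>>[Cu:1]<-1(<-[P](C)(C)CC[P]1(C)C)[CH2:2][CH2:4]CC[C@]1(CCC=C)[C@@H](OC)c2c(cccc2)NC1=O`

An arrow marks a ligand atom that lends electrons to the metal, and neighbouring carbons with arrows are held side-on as one unit. Read that way, Cu1 carries the hydrogen H1 and the alkene C4-C2. The ligands on Cu1 at the start include bis(dimethylphosphino)ethane. The two phosphorus atoms of that ligand close a five-membered ring with Cu1. Now look at the alkene. C2 is a methylene carbon with two hydrogens, while C4 has one hydrogen and a chain that leads to a six-membered lactam ring fused to a benzene ring. That lactam ring also bears a methoxy group and a butenyl group with its own terminal alkene.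

Which atoms move? As the drawing has it, C4-H1 forms, and Cu1-H1 and Cu1-C4 break. In kind, the step is an insertion of an alkene into a copper-hydrogen bond that leaves copper on the end carbon. In the final form of the drawing, C4-C2 is a single bond, Cu1 holds the two phosphorus atoms and C2, and the lactam ring keeps its methoxy and butenyl groups.

Now for what the drawing leaves open. Which way does the alkene add? The drawing fixed the direction of addition, the calculation did not choose it, and the direction with Cu1 on C4 is not part of this account. A neural network potential named OrbMol v2 yielded both energies and geometries; the potential was trained to reproduce ωB97M-V/def2-TZVPD, and a small network, taught at that level on copper hydride insertions that leave copper on the inner carbon and on like steps at other metals, but on none that leave copper on the end carbon, corrected both geometries and energies. Does the butenyl alkene take part? No other reactive group of the molecule was tried. What spin does the complex carry? All three points were calculated as singlets. And what of the steps around this one? The earlier and later steps of the cycle were not calculated.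

Let us follow the atoms through the points of the path. Cu1-H1 is 1.60 Å before the step and 1.61 Å at the saddle point, and Cu1-C4 goes from 2.16 Å before the step to 2.10 Å at the transition state. Before the step C4-C2 is 1.36 Å, at the transition state 1.42 Å, and C4-H1 is 1.66 Å in the transition structure. What about the shape after the step? No bond lengths are given for the end, as too few were checked.

Here, at last, is the answer to your question. The scale is gas-phase electronic energy, from the starting minimum. The path passes through a saddle point 10.9 kcal/mol above the start. The path was traced from a single starting conformer. Counted from the start, the final form is 15.7 kcal/mol lower, and from there the step carries a return barrier of 26.6 kcal/mol. One caution goes with these figures. Zero-point energy is left out of the electronic energies, and a hydrogen moves in this step.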